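A: Start with the ring as drawn, `[n:2]1[cH:8][o:5][cH:6][c:4]1[CH3:1]`. It is a five-membered ring holding O5 and N2, with C8 between them. The methyl carbon C1 sits on C4, the ring carbon next to N2. C6 lies between C4 and O5 and carries only a hydrogen.

B: And the product?

A: `[N:2]([CH:8]=[O:5])=[C:4]=[CH:6][CH3:1]`, an open chain. C8 and O5 end up as a formyl group on N2, and the methyl carbon now stands on C6.

B: Then the list of changes is short. C6-O5 breaks, which opens the ring. C1-C4 breaks and C1-C6 forms, which moves the methyl group to the neighbouring carbon.

A: Yes. At the transition state the reacting atoms form a ring of six atoms.

B: What would one expect from the structures alone?

A: The forecaster reasoned that the ring would open first and leave a carbene-like centre at C6. It thought that a methyl shift to such a centre should cost almost nothing, so the shift would follow as a second stage behind one transition state. The forecaster judged the opening of the ring to be the costly part, and it expected a high barrier from that.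

B: And the place of the transition state?

A: The forecaster pictured the ring bond largely stretched there with the methyl group still unmoved, so it expected a central transition state. Within the shift, the forecaster pictured C1 bridging the two carbons, and it guessed that C1-C6 would change before C1-C4.

B: Before we walk the path, the conventions.

A: For the energies, unless something else is named, an energy here is an electronic energy at B3LYP-D3(BJ)/def2-SVP in the gas phase, and a barrier is counted from the minimum at the reactant end of the path. For the bonds, by bond order is meant the Wiberg bond order in the IAO basis, by charge the IAO charge.

B: Take a point where the ring bond is the thing to look at, and check where the methyl carbon stands.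

A: 25% into the stretch of the path in which the bonds change, the electronic energy at B3LYP-D3(BJ)/def2-SVP in the gas phase stands at 66.4 kcal/mol above the minimum at the reactant end of the path; C1-C6 is 2.41 Å long (bond order 0.05), C1-C4 is 1.52 Å long (0.97), C6-O5 is 2.27 Å long (0.49).

B: Which of the three bonds moves first, then?

A: Along the path C6-O5 changes before C1-C6, and along the path C1-C4 lags behind C6-O5.

B: Where does the top come?

A: The transition state comes at 62% of the stretch of the path in which the bonds change. The climb there amounts to a barrier in electronic energy above the minimum at the reactant end of the path at B3LYP-D3(BJ)/def2-SVP in the gas phase that comes to 88.2 kcal/mol. A second level on the same geometries gives a barrier in electronic energy above the minimum at the reactant end of the path at ωB97M-V/def2-TZVP//B3LYP-D3(BJ)/def2-SVP in the gas phase that comes to 87.1 kcal/mol.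

B: Against the number named in advance?

A: The blind forecast of 58.0 kcal/mol for the barrier in electronic energy above the minimum at the reactant end of the path at B3LYP-D3(BJ)/def2-SVP in the gas phase was 30.2 kcal/mol too low.

B: Now a point beyond the top. Look at the methyl carbon between C4 and C6.

A: 76% into the stretch of the path in which the bonds change, the electronic energy at B3LYP-D3(BJ)/def2-SVP in the gas phase stands at 79.0 kcal/mol above the minimum at the reactant end of the path; C1-C6 is 1.71 Å long (bond order 0.72), C1-C4 is 1.91 Å long (0.30), C6-O5 is 3.27 Å long (0.04).

B: Where do the two bonds of the methyl carbon reach their midpoints?

A: C1-C6 reaches half of its change at 66% of the stretch of the path in which the bonds change, and C1-C4 reaches half of its change at 66% of that stretch.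

B: That bears on the sequence inside the shift.

A: On that sequence, the blind forecast that C1-C6 would change before C1-C4 along the path does not hold: along the path C1-C6 and C1-C4 change together.

B: The position of the saddle point?

A: By bond progress: the forecast that the transition state would be central holds: judged by how far the bond changes have come, the transition state is central.

B: What remains is the profile as a whole.

A: The forecast that the path would run in two stages does not hold: the path runs in one stage.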